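Look at the two molecules as drawn, `[CH2-:4]/[N+:2](C)=[CH:9]/C#N` and `[CH2:5]=[CH:3]C`, and ask which groups sit on the reacting atoms. In the ylide, N2 carries a methyl group and a formal positive charge. C4 is a bare methylene end with the formal negative charge, and C9 bears the cyano group. In propene, C3 carries the methyl group and C5 is the unsubstituted end. What has to happen? C9-C5 forms and C4-C3 forms, and the product `C[C@H:3]1[CH2:5][C@H:9](C#N)[N:2](C)[CH2:4]1` is a five-membered ring that contains N2.

How high would you put the climb from the structures alone? The forecaster reasoned that the cyano group would spread the charge of the ylide and make it less reactive. It reasoned that propene would offer no low empty orbital, so the main interaction between the partners should be weak. The forecaster judged that joining C4 to the substituted carbon C3 would not be the electronically better pairing and should add to the cost. For the reaction energy, the forecaster argued that one pi bond and the ylide pi system would be traded for two sigma bonds while the charge separation would vanish. It expected the lost conjugation with the cyano group to temper that release slightly.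

Now you need a convention: unless something else is named, an energy here is an electronic energy at ωB97M-V/def2-TZVP on geometries from B3LYP-D3(BJ)/def2-SVP in the gas phase, and a barrier is counted from the separated molecules. For this saddle point, a ring of five reacting atoms in the exo shape, the calculation gives a barrier of 3.2 kcal/mol in electronic energy above the separated molecules at ωB97M-V/def2-TZVP//B3LYP-D3(BJ)/def2-SVP in the gas phase. The blind forecast of 17.0 kcal/mol for the barrier in electronic energy above the separated molecules at ωB97M-V/def2-TZVP//B3LYP-D3(BJ)/def2-SVP in the gas phase came out 13.8 kcal/mol too high. On the other side of the hill the product lies at a -64.1 kcal/mol reaction energy in electronic energy between the separate, relaxed molecules of the two sides at ωB97M-V/def2-TZVP//B3LYP-D3(BJ)/def2-SVP in the gas phase. As for that quantity, the blind forecast of -45.0 kcal/mol for the reaction energy in electronic energy between the separate, relaxed molecules of the two sides at ωB97M-V/def2-TZVP//B3LYP-D3(BJ)/def2-SVP in the gas phase came out 19.1 kcal/mol too high.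

Is that one figure the barrier? It is one of several. Step along the kinds of energy with the same zero. With vibrations at rest included you get a barrier of 5.0 kcal/mol in electronic energy with zero-point energy above the separated molecules at ωB97M-V/def2-TZVP//B3LYP-D3(BJ)/def2-SVP in the gas phase. The thermal terms lead to a barrier of 4.2 kcal/mol in enthalpy above the separated molecules at ωB97M-V/def2-TZVP//B3LYP-D3(BJ)/def2-SVP in the gas phase. Next comes a barrier of 17.4 kcal/mol in free energy (harmonic, 1 atm) above the separated molecules at ωB97M-V/def2-TZVP//B3LYP-D3(BJ)/def2-SVP in the gas phase. Treat the low modes differently and you read a barrier of 17.7 kcal/mol in free energy (low modes after Grimme, 1 atm) above the separated molecules at ωB97M-V/def2-TZVP//B3LYP-D3(BJ)/def2-SVP in the gas phase. What about the standard state? For dissolved species the free energy is referred by convention to unit molar concentration of each species, where a gas is referred to unit pressure. With that reference the harmonic value is a barrier of 15.5 kcal/mol in free energy (harmonic, 1 M) above the separated molecules at ωB97M-V/def2-TZVP//B3LYP-D3(BJ)/def2-SVP in the gas phase.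

From where do you count? The two partners can meet in a complex ahead of the saddle point, and counting from there yields a barrier of 6.7 kcal/mol in electronic energy above the complex of the two partners at ωB97M-V/def2-TZVP//B3LYP-D3(BJ)/def2-SVP in the gas phase. The same zero in free energy yields a barrier of 10.7 kcal/mol in free energy (harmonic, 1 M) above the complex of the two partners at ωB97M-V/def2-TZVP//B3LYP-D3(BJ)/def2-SVP in the gas phase.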